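How far along is the hydrogen's trip from oxygen to carbon at the top of the barrier in this step?

The step as drawn is `Fc1ccc([C:6]#[CH:4])cc1.C[S:7][OH:3]>>C[S@:7](/[CH:4]=[CH:6]/c1ccc(F)cc1)=[O:3]`. As drawn, from left to right, this step is a syn addition of a sulfenic acid to an alkyne over five centres, giving the vinyl sulfoxide. Partner A is `[CH:4]#[C:6]c1ccc(F)cc1`, which bears C4 and C6, and partner B is `C[S:7][OH:3]`, which bears H3, O3 and S7.

Reading the drawing, C6 carries the fluorophenyl ring, and C4 is the terminal alkyne carbon with its own hydrogen. S7 carries a methyl group and O3, and O3 carries H3. Three drawn bonds change: C6-H3 forms, C4-S7 forms and O3-H3 breaks. The C6-C4 triple bond is drawn as a double bond in the product, and O3 stays on S7 as the sulfoxide oxygen, with the S7-O3 bond going from single to double. H3 has to cross from O3 to C6, and S7 has to reach C4. How long are these three bonds at the saddle point, how far has each come, and which of them carries the motion there?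

The optimised saddle point has a single imaginary frequency of 730i cm-1 and lengths of 1.48 Å for C6-H3 and 2.33 Å for C4-S7 and 1.14 Å for O3-H3 at the transition state. For the progress of each bond, by bond order is meant the Wiberg bond order in the IAO basis, by charge the IAO charge, at B3LYP-D3(BJ)/def2-SVP. On the hydrogen's trip, O3-H3 has covered 35% of the way to its product bond order at the transition state, and C6-H3 has covered 35% of the way to its product bond order. At the transition state, O3-H3 and C6-H3 are about equally far along, and along the path O3-H3 and C6-H3 change together. For the sulfur-carbon bond, C4-S7 has covered 47% of the way to its product bond order at the transition state. What moves at the saddle point? C6-H3 makes up 58% of the stretching of the three forming and breaking bonds in the imaginary mode, O3-H3 makes up 40% of the stretching of the three forming and breaking bonds in the imaginary mode, and C4-S7 makes up 2% of the stretching of the three forming and breaking bonds in the imaginary mode.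

Where on the path does this put the saddle point? The three forming and breaking bonds have made 39% of their change in bond order on average at the transition state, and this is an early transition state. Does anything lie between the two ends? The path has a single stage.

Now the height of the climb. The level is M06-2X/def2-TZVP//B3LYP-D3(BJ)/def2-SVP in the gas phase, the energies are given in free energy (harmonic, 1 M) and a barrier is counted from the complex of the two partners, unless something else is named. The calculation gives a barrier that comes to 20.8 kcal/mol in free energy (harmonic, 1 M) above the complex of the two partners at M06-2X/def2-TZVP//B3LYP-D3(BJ)/def2-SVP in the gas phase.

Which partner pays more to be bent into shape, and how much comes back once the two meet? The electronic distortion energy of partner A at B3LYP-D3(BJ)/def2-SVP in the gas phase, 19.0 kcal/mol, is larger than that of partner B, 16.7 kcal/mol. The 19.0 kcal/mol of electronic energy to distort partner A, the 16.7 kcal/mol of electronic energy to distort partner B and the electronic interaction energy of -26.4 kcal/mol between them add up to the barrier of 9.3 kcal/mol in electronic energy above the separated molecules at B3LYP-D3(BJ)/def2-SVP in the gas phase.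

And where does the step end? The path finishes with a -18.3 kcal/mol reaction energy in free energy (harmonic, 1 M) between the minima at the two ends of the path at M06-2X/def2-TZVP//B3LYP-D3(BJ)/def2-SVP in the gas phase.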